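A first look at the board goes straight to the silicon atom: `CC(C)[C:9](=[O:6])[CH2:5][SiH:1](C)C>>CC(C)[C:9]([O:6][SiH:1](C)C)=[CH2:5]`. On the left, Si1 stands on C5, the methylene next to the carbonyl carbon C9, and C9 carries O6 and an isopropyl group. On the right, Si1 stands on O6, and C5 is a methylene end doubly bound to C9. Silicon keeps its two methyl groups and its hydrogen on both sides, and the isopropyl group stays on C9.

The step drawn here, read from left to right, is a 1,3-shift of a silyl group from carbon to oxygen. Reading the two drawings against each other, Si1-O6 forms and Si1-C5 breaks, while C5-C9 rises to a double bond and C9-O6 drops to a single bond. That is all the drawing can tell us. Let us take the next part slowly, with the reasoning of somebody who saw only these structures.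

The forecaster pictured Si1, C5, C9 and O6 drawn into one ring at the transition state. It reasoned that silicon would accept an expanded coordination there. It thought that tight angles at silicon and at the carbonyl carbon would have to be paid for in the barrier. It expected a barrier in the range of thermal silyl migrations through such a ring. The forecaster argued that a silicon-oxygen bond replacing a silicon-carbon bond would make the step clearly downhill. From that one would expect the transition state to sit slightly before the midpoint. The forecaster concluded that the compact ring would engage the breaking and the forming bond alike, and that the transition state would be central. The forecaster pictured Si1-C5 clearly stretched beyond a normal length. It reasoned that Si1-O6 would lie between a bonding contact and a loose association.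

Now we turn to the calculation, and we take the geometry one bond at a time. The bond that must break comes first. The optimised structure starts us with Si1-C5 measuring 1.91 Å at the reactant end of the path. Next on the board comes Si1-C5 measuring 2.27 Å at the transition state. The forecast of 2.25 Å for Si1-C5 was 0.02 Å too short, which counts as a hit.

We read the bond that must form from the other side of the board. The calculation has Si1-O6 measuring 1.69 Å at the product end of the path, and alongside it Si1-O6 measuring 1.97 Å at the transition state. The forecast of 2.05 Å for Si1-O6 was 0.08 Å too long, which counts as a hit.

How far have the bonds come at the saddle point? Charges are IAO charges and bond orders are Wiberg bond orders in the IAO basis, at B3LYP-D3(BJ)/def2-SVP. The two silicon bonds read Si1-O6 with a bond order of 0.42 at the transition state and Si1-C5 with a bond order of 0.38. The carbon-carbon and carbon-oxygen bonds of the frame read C5-C9 with a bond order of 1.38 and C9-O6 with a bond order of 1.36. Now we want the share of each change. Si1-O6 stands at 54% of its change in bond order, and Si1-C5 stands at 55% of its change in bond order. The two forming and breaking bonds have made 54% of their change in bond order on average. Setting the two silicon bonds side by side gives a synchronicity of 0.99 at the transition state. The blind forecast that the transition state would be central holds: the saddle point is central. At the transition state, Si1-C5 and Si1-O6 are about equally far along, and the path runs in one stage.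

While we are at the saddle point, we should write up the charges on the three atoms around the moving silicon, each beside its starting value. Silicon carries 0.97 e on Si1 at the reactant end of the path and then 1.06 e on Si1 at the transition state. The oxygen carries -0.43 e on O6 at the reactant end of the path and then -0.52 e on O6 at the transition state. The methylene carbon carries -0.57 e on C5 at the reactant end of the path and then -0.53 e on C5 at the transition state.

That leaves the energies, the last thing we have to put on the board. What follows is electronic energy at ωB97M-V/def2-TZVP on geometries from B3LYP-D3(BJ)/def2-SVP in the gas phase wherever nothing else is named, with each barrier counted from the minimum at the reactant end of the path. For the step as a whole, the calculation has a reaction energy in electronic energy between the minima at the two ends of the path at ωB97M-V/def2-TZVP//B3LYP-D3(BJ)/def2-SVP in the gas phase that comes to -10.2 kcal/mol. Two continuum treatments come next. Going from the gas phase to a conductor-like polarizable continuum model of toluene at B3LYP-D3(BJ)/def2-SVP, in electronic energy, moves the barrier, counted from the reactant at its lowest located minimum, by 0.7 kcal/mol, which counts as about the same. Going from the gas phase to a conductor-like polarizable continuum model of acetonitrile at B3LYP-D3(BJ)/def2-SVP, in electronic energy, raises the barrier, counted from the reactant at its lowest located minimum, by 1.4 kcal/mol. Last comes the height of the saddle point across several methods. Keeping the structures of the saddle point and of the minima on both sides as B3LYP-D3(BJ)/def2-SVP gave them, the barrier in electronic energy above the minimum at the reactant end of the path in the gas phase is 33.4 kcal/mol at B3LYP-D3(BJ)/def2-SVP, 33.1 kcal/mol at B3LYP-D3(BJ)/6-31G(d), 30.1 kcal/mol at M06-2X/def2-TZVP, 33.1 kcal/mol at ωB97X-D/def2-TZVP and 29.5 kcal/mol at ωB97M-V/def2-TZVP. The blind forecast of 29.0 kcal/mol for the barrier in electronic energy above the minimum at the reactant end of the path at ωB97M-V/def2-TZVP//B3LYP-D3(BJ)/def2-SVP in the gas phase was 0.5 kcal/mol too low, which counts as a hit.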